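In `COC(=O)[C:8](S(C)(=O)=O)=[N+:1]=[N-:6].FC(F)[C:7]#[CH:3]>>COC(=O)[C@@:8]1(S(C)(=O)=O)[N:1]=[N:6][CH:3]=[C:7]1C(F)F`, two bonds have to be made, C8-C7 and N6-C3, and no bond is broken outright. C8-N1 drops to a single bond. C7-C3 is drawn as a triple bond on the left and as a double bond on the right. C8 carries the ester group and the methylsulfonyl group, and C7 carries the difluoromethyl group. The five atoms C8, N1, N6, C3 and C7 make up the ring of the drawn product.

The step drawn here, read from left to right, is a 1,3-dipolar cycloaddition of a diazo compound to an alkyne.

What has to be known before any barrier for this step is taken at face value? A sceptic begins with the origin of the structures. The saddle point and the minima on both sides were optimised at B3LYP-D3(BJ)/def2-SVP, and each other level named here is a single point on those structures. Two questions are then open. How high is the saddle point above the separated molecules, and how far does the answer differ from level to level?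

Unless something else is named, an energy here is an electronic energy at B3LYP-D3(BJ)/def2-SVP in the gas phase, and a barrier is counted from the separated molecules. For the step as drawn, the calculation finds a 9.7 kcal/mol barrier in electronic energy above the separated molecules at B3LYP-D3(BJ)/def2-SVP in the gas phase. And the balance between the two sides? Here the result is a reaction energy in electronic energy between the separate, relaxed molecules of the two sides at B3LYP-D3(BJ)/def2-SVP in the gas phase that comes to -54.5 kcal/mol.

A sceptic asks for a second opinion, and B3LYP/def2-SVP is the natural place to start, with the basis set unchanged. This level yields a 19.3 kcal/mol barrier in electronic energy above the separated molecules at B3LYP/def2-SVP//B3LYP-D3(BJ)/def2-SVP in the gas phase. For the two sides there is a reaction energy in electronic energy between the separate, relaxed molecules of the two sides at B3LYP/def2-SVP//B3LYP-D3(BJ)/def2-SVP in the gas phase that comes to -45.0 kcal/mol. What is the shift? Going from B3LYP-D3(BJ)/def2-SVP to B3LYP/def2-SVP//B3LYP-D3(BJ)/def2-SVP, in electronic energy in the gas phase, raises the barrier, counted from the separated molecules, by 9.5 kcal/mol.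

Now the basis set alone changes, to give B3LYP-D3(BJ)/6-31G(d). The saddle point comes out with a 9.5 kcal/mol barrier in electronic energy above the separated molecules at B3LYP-D3(BJ)/6-31G(d)//B3LYP-D3(BJ)/def2-SVP in the gas phase. Beside it stands a reaction energy in electronic energy between the separate, relaxed molecules of the two sides at B3LYP-D3(BJ)/6-31G(d)//B3LYP-D3(BJ)/def2-SVP in the gas phase that comes to -55.1 kcal/mol. And the shift? Going from B3LYP-D3(BJ)/def2-SVP to B3LYP-D3(BJ)/6-31G(d)//B3LYP-D3(BJ)/def2-SVP, in electronic energy in the gas phase, moves the barrier, counted from the separated molecules, by 0.2 kcal/mol, which counts as about the same.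

Next comes another functional on the original basis set, PBE0-D3(BJ)/def2-SVP. The step here has a 10.0 kcal/mol barrier in electronic energy above the separated molecules at PBE0-D3(BJ)/def2-SVP//B3LYP-D3(BJ)/def2-SVP in the gas phase, and the two sides show a reaction energy in electronic energy between the separate, relaxed molecules of the two sides at PBE0-D3(BJ)/def2-SVP//B3LYP-D3(BJ)/def2-SVP in the gas phase that comes to -62.0 kcal/mol. Going from B3LYP-D3(BJ)/def2-SVP to PBE0-D3(BJ)/def2-SVP//B3LYP-D3(BJ)/def2-SVP, in electronic energy in the gas phase, moves the barrier, counted from the separated molecules, by 0.2 kcal/mol, which counts as about the same.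

What happens when that functional keeps its place and the basis set is replaced, as in PBE0-D3(BJ)/def2-TZVP? The answer for the saddle point is a 15.9 kcal/mol barrier in electronic energy above the separated molecules at PBE0-D3(BJ)/def2-TZVP//B3LYP-D3(BJ)/def2-SVP in the gas phase, and for the two sides a reaction energy in electronic energy between the separate, relaxed molecules of the two sides at PBE0-D3(BJ)/def2-TZVP//B3LYP-D3(BJ)/def2-SVP in the gas phase that comes to -52.2 kcal/mol. Going from B3LYP-D3(BJ)/def2-SVP to PBE0-D3(BJ)/def2-TZVP//B3LYP-D3(BJ)/def2-SVP, in electronic energy in the gas phase, raises the barrier, counted from the separated molecules, by 6.2 kcal/mol.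

One pairing of functional and basis set remains, and on the optimised structures it brings a 17.8 kcal/mol barrier in electronic energy above the separated molecules at ωB97X-D/6-311+G(d,p)//B3LYP-D3(BJ)/def2-SVP in the gas phase. The two sides stand at a reaction energy in electronic energy between the separate, relaxed molecules of the two sides at ωB97X-D/6-311+G(d,p)//B3LYP-D3(BJ)/def2-SVP in the gas phase that comes to -51.8 kcal/mol. Going from B3LYP-D3(BJ)/def2-SVP to ωB97X-D/6-311+G(d,p)//B3LYP-D3(BJ)/def2-SVP, in electronic energy in the gas phase, raises the barrier, counted from the separated molecules, by 8.1 kcal/mol.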